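`C1COC([C:4]#[N+:7][S-:1])O1.FC(F)(F)[C:5]#[CH:9]`

How high is the barrier in this ring closure when the group on C4 is changed, and what else changes from one group to the next?

Let us begin with that one position, C4, and the six groups tried there: 3,5-difluorophenyl, cyclobutyl, methoxymethyl, dimethoxymethyl, isobutyl and the oxygen ring group of `[S-][N+]#CC1OCCO1`. Everything else stays the same, so one member can stand for all of them: `Fc1cc(F)cc([C:4]#[N+:7][S-:1])c1.FC(F)(F)[C:5]#[CH:9]>>Fc1cc(F)cc(-[c:4]2[n:7][s:1][c:5](C(F)(F)F)[cH:9]2)c1`.

Read the reacting atoms from that drawing. In one partner, C4 is tied to N7 by a triple bond, and N7 is tied to S1. The other partner, `[CH:9]#[C:5]C(F)(F)F`, is the same in every member: C9 carries hydrogen, C5 carries the trifluoromethyl group, and C9-C5 is a triple bond. Two bonds form, C4-C9 and S1-C5. C4-N7 and C9-C5, both drawn triple in the partners, end as ring bonds. Each product is a five-membered ring holding one sulfur, one nitrogen and three carbons.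

Now look at where the difference sits. Each group is bonded directly to C4, which is one of the three carbons that gain a new partner. The groups fall into three sets as drawn. Two hold only carbon and hydrogen: cyclobutyl, `[S-:1][N+:7]#[C:4]C1CCC1`, and isobutyl, `CC(C)C[C:4]#[N+:7][S-:1]`. Three carry oxygen on the carbon next to C4: methoxymethyl, `COC[C:4]#[N+:7][S-:1]`, has one oxygen there, while dimethoxymethyl, `COC([C:4]#[N+:7][S-:1])OC`, and the oxygen ring group have two. In the oxygen ring group the two oxygens are joined into a ring. The sixth group, in `Fc1cc(F)cc([C:4]#[N+:7][S-:1])c1`, joins C4 through a carbon of a benzene ring that bears two fluorines.

That leaves several open questions. How high is each barrier? How long are the two forming bonds at the transition state? How evenly do they change?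

The level is ωB97M-V/def2-TZVP//B3LYP-D3(BJ)/def2-SVP in the gas phase and the energies are given in electronic energy, unless something else is named; a barrier is counted from the complex of the two partners. Set the 3,5-difluorophenyl group beside one of the hydrocarbon groups: in the calculation, the barrier in electronic energy above the complex of the two partners at ωB97M-V/def2-TZVP//B3LYP-D3(BJ)/def2-SVP in the gas phase for the cyclobutyl member, 9.0 kcal/mol, is lower than that for the 3,5-difluorophenyl member, 11.5 kcal/mol. Two of the oxygen groups come next: the barrier in electronic energy above the complex of the two partners at ωB97M-V/def2-TZVP//B3LYP-D3(BJ)/def2-SVP in the gas phase for the methoxymethyl member, 9.3 kcal/mol, and that for the dimethoxymethyl member, 9.2 kcal/mol, are about the same. The remaining pair sets the other hydrocarbon group beside the oxygen ring: the barrier in electronic energy above the complex of the two partners at ωB97M-V/def2-TZVP//B3LYP-D3(BJ)/def2-SVP in the gas phase for the 1,3-dioxolan-2-yl member, 10.2 kcal/mol, is higher than that for the isobutyl member, 9.1 kcal/mol. Over the six members the calculation finds a range of 2.5 kcal/mol between the lowest and the highest value of the barrier in electronic energy above the complex of the two partners at ωB97M-V/def2-TZVP//B3LYP-D3(BJ)/def2-SVP in the gas phase in the series.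

What about the two ends of the path? The closure of `Fc1cc(F)cc(C#[N+][S-])c1` comes with a reaction energy of -88.9 kcal/mol in electronic energy between the minima at the two ends of the path at ωB97M-V/def2-TZVP//B3LYP-D3(BJ)/def2-SVP in the gas phase for the 3,5-difluorophenyl member. The closure of `COC(C#[N+][S-])OC` comes with a reaction energy of -90.3 kcal/mol in electronic energy between the minima at the two ends of the path at ωB97M-V/def2-TZVP//B3LYP-D3(BJ)/def2-SVP in the gas phase for the dimethoxymethyl member.

Now turn to the geometry of the transition state, one forming bond at a time, beginning with the gap between C4 and C9. In rising order of the length of C4-C9 at the transition state: the 1,3-dioxolan-2-yl member, 2.30 Å, and the dimethoxymethyl member, 2.30 Å, and the methoxymethyl member, 2.30 Å, about the same; the 3,5-difluorophenyl member, 2.35 Å, and the cyclobutyl member, 2.36 Å, and the isobutyl member, 2.36 Å, about the same.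

Does the C4-C9 distance go along with the barrier here?

Among the six members, in three of the five pairs that differ in both, the lower barrier in electronic energy above the complex of the two partners at ωB97M-V/def2-TZVP//B3LYP-D3(BJ)/def2-SVP in the gas phase goes with the shorter C4-C9 distance at the transition state, in the other two with the longer: the two do not go one way together; in two further pairs the barrier differs though that distance does not.

Next comes the other new bond, S1-C5. In rising order of the length of S1-C5 at the transition state: the 3,5-difluorophenyl member, 2.72 Å, and the cyclobutyl member, 2.74 Å, and the isobutyl member, 2.74 Å, about the same; the methoxymethyl member, 2.79 Å, and the 1,3-dioxolan-2-yl member, 2.80 Å, and the dimethoxymethyl member, 2.80 Å, about the same.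

And does the S1-C5 distance go along with the barrier?

Among the six members, in three of the five pairs that differ in both, the lower barrier in electronic energy above the complex of the two partners at ωB97M-V/def2-TZVP//B3LYP-D3(BJ)/def2-SVP in the gas phase goes with the longer S1-C5 distance at the transition state, in the other two with the shorter: the two do not go one way together; in two further pairs the barrier differs though that distance does not.

One more quantity remains: how evenly the two new bonds change. By bond order is meant the Wiberg bond order in the IAO basis, at B3LYP-D3(BJ)/def2-SVP. The transition state is early in all six members. Take one member from the benzene ring set and one from the oxygen set. The two forming bonds have made 17% of their change in bond order on average at the transition state of the 3,5-difluorophenyl member, with a synchronicity of 0.99 at the transition state of the 3,5-difluorophenyl member. The two forming bonds have made 16% of their change in bond order on average at the transition state of the dimethoxymethyl member, with a synchronicity of 0.95 at the transition state of the dimethoxymethyl member. Which of the two new bonds has come further in these two members? S1-C5 and C4-C9 are about equally far along at the transition state of the 3,5-difluorophenyl member, and at the transition state of the dimethoxymethyl member, C4-C9 and S1-C5 are about equally far along.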